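I start with what sits around the two reacting carbons in `Cl/[C:3]([CH3:5])=[CH:1]/[CH:9]=[CH:6]\[CH:11]=[CH:4]\Cl>>Cl[C:3](=[CH2:5])/[CH:1]=[CH:9]\[CH:6]=[CH:11]/[CH2:4]Cl`. The methyl carbon C5 hangs on C3, and C3 carries one chlorine. The other chlorine stands on C4, the alkene carbon at the opposite end of the chain. Carbons C1, C9, C6 and C11 lie between C3 and C4, and the chain has three double bonds in a row as drawn. Hydrogen H5 has to leave C5 and arrive at C4, so H5-C5 breaks and H5-C4 forms. In the drawing, C5-C3, C1-C9 and C6-C11 rise to double bonds, while C3-C1, C9-C6 and C11-C4 drop to single bonds.

The step drawn here, read from left to right, is a [1,7]-sigmatropic hydrogen shift.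

The forecaster reasoned that a carbon-hydrogen bond must be stretched hard in a coiled arrangement of the chain. The chlorine on C4 should make that carbon somewhat less willing to accept the hydrogen, so the barrier should come out slightly above that of the bare hydrocarbon. The forecaster judged that the alkene at C3, with its three substituents, and the chlorine on an alkene carbon were stabilizing features of the reactant. It reasoned that the product would trade these for a terminal alkene and a weaker carbon-chlorine bond on a saturated carbon. The product should therefore be slightly less stable, and the step should be mildly uphill.

Now for the energies. Barriers are counted from the reactant at its lowest located minimum; unless something else is named they are given in electronic energy, in the gas phase, at ωB97M-V/def2-TZVP//B3LYP-D3(BJ)/def2-SVP. The calculation gives a 31.2 kcal/mol barrier in electronic energy above the reactant at its lowest located minimum at ωB97M-V/def2-TZVP//B3LYP-D3(BJ)/def2-SVP in the gas phase. The blind forecast of 28.0 kcal/mol for the barrier in electronic energy above the reactant at its lowest located minimum at ωB97M-V/def2-TZVP//B3LYP-D3(BJ)/def2-SVP in the gas phase came out 3.2 kcal/mol too low.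

A chemist can quote that same saddle point in several ways. Next comes a 28.8 kcal/mol barrier in electronic energy with zero-point energy above the reactant at its lowest located minimum at ωB97M-V/def2-TZVP//B3LYP-D3(BJ)/def2-SVP in the gas phase. Then the calculation has a 27.8 kcal/mol barrier in enthalpy above the reactant at its lowest located minimum at ωB97M-V/def2-TZVP//B3LYP-D3(BJ)/def2-SVP in the gas phase. After that stands a 30.5 kcal/mol barrier in free energy (harmonic, 1 atm) above the reactant at its lowest located minimum at ωB97M-V/def2-TZVP//B3LYP-D3(BJ)/def2-SVP in the gas phase. The low modes can be handled another way, which yields a 30.0 kcal/mol barrier in free energy (low modes after Grimme, 1 atm) above the reactant at its lowest located minimum at ωB97M-V/def2-TZVP//B3LYP-D3(BJ)/def2-SVP in the gas phase.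

A standard state fixes the conditions at which each species is counted, and for a free energy in a dissolved medium that means a set concentration of each species. On that footing the harmonic treatment gives a 30.5 kcal/mol barrier in free energy (harmonic, 1 M) above the reactant at its lowest located minimum at ωB97M-V/def2-TZVP//B3LYP-D3(BJ)/def2-SVP in the gas phase. The Grimme treatment gives a 30.0 kcal/mol barrier in free energy (low modes after Grimme, 1 M) above the reactant at its lowest located minimum at ωB97M-V/def2-TZVP//B3LYP-D3(BJ)/def2-SVP in the gas phase.

The starting point of the count is a choice as well. The path itself begins at a minimum of its own, and from there the climb is a 26.3 kcal/mol barrier in electronic energy above the minimum at the reactant end of the path at ωB97M-V/def2-TZVP//B3LYP-D3(BJ)/def2-SVP in the gas phase.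

Last, where the step leads. The path ends with a 2.4 kcal/mol reaction energy in electronic energy between the minima at the two ends of the path at ωB97M-V/def2-TZVP//B3LYP-D3(BJ)/def2-SVP in the gas phase. Its two ends also show a 4.0 kcal/mol reaction energy in electronic energy between the minima at the two ends of the path at B3LYP-D3(BJ)/def2-SVP in the gas phase. The two sides show a 7.5 kcal/mol reaction energy in electronic energy between the separate, relaxed molecules of the two sides at ωB97M-V/def2-TZVP//B3LYP-D3(BJ)/def2-SVP in the gas phase. The blind forecast of 3.0 kcal/mol for the reaction energy in electronic energy between the separate, relaxed molecules of the two sides at ωB97M-V/def2-TZVP//B3LYP-D3(BJ)/def2-SVP in the gas phase came out 4.5 kcal/mol too low.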